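`c1ccc(O[C@H:5]([CH2:1][CH:3]=[CH2:9])[CH:6]=[CH2:2])cc1>>c1ccc(O/[CH:5]=[CH:6]/[CH2:2][CH2:9][CH:3]=[CH2:1])cc1`

`CC(C)(C)O[C@@H:5]([CH2:1][CH:3]=[CH2:9])[CH:6]=[CH2:2]>>CC(C)(C)O/[CH:5]=[CH:6]/[CH2:2][CH2:9][CH:3]=[CH2:1]`

As drawn, from left to right, either reaction is a Cope rearrangement.

The one change between the two structures is the group on C5: the phenoxy member carries a phenoxy group there, an oxygen joined to a benzene ring, and the tert-butoxy member carries a tert-butoxy group, an oxygen joined to a carbon with three methyl groups. The rest of the reacting chain is drawn alike in both. C5 holds one hydrogen, that oxygen, a vinyl group made up of C6 and C2, and an allyl group running through C1 and C3 to C9. Each reactant is an open-chain diene, with C9-C3 and C6-C2 as its double bonds and C1-C5 in the middle of a six-carbon stretch. In both reactions, C9-C2 forms between the two chain ends and C1-C5 breaks. C9-C3 and C6-C2 each drop to a single bond, and C3-C1 and C5-C6 each rise to a double bond. The changed group sits directly on C5, an atom that loses a bond, and it stays on that carbon. Each product is an open chain running from the oxygen through C5, C6, C2, C9 and C3 to C1, with a trans double bond at C5-C6 and a terminal double bond at C3-C1.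

Gaps of 1.0 kcal/mol or less are left uncalled; the geometries come from B3LYP-D3(BJ)/def2-SVP for both kinds of energy, the harmonic frequencies from the same level; the barriers are told at B3LYP-D3(BJ)/def2-SVP, in the gas phase, all of them; both members' barriers are counted from the reactant at its lowest located minimum; for the free energies every molecule counts as an ideal gas at 1 atm and 298.15 K.

In electronic energy, the phenoxy member has a barrier of 31.8 kcal/mol and the tert-butoxy member one of 31.1 kcal/mol: the two lie 0.7 kcal/mol apart, too close to call.

In free energy one finds a barrier of 32.6 kcal/mol for the phenoxy member and of 31.5 kcal/mol for the tert-butoxy member; between the two lies a gap of 1.1 kcal/mol, the tert-butoxy member being the lower.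

The phenoxy member's barrier moves by +0.8 kcal/mol from electronic energy to free energy, the tert-butoxy member's by +0.4 kcal/mol; with its sign, as the tert-butoxy member's barrier less the phenoxy member's, the gap reads -0.7 kcal/mol and then -1.1 kcal/mol: a move of 0.4 kcal/mol.

Among 249 counted pairs that 192 reactions of the class form, the sizes of the moves have these medians: 0.7 kcal/mol for a barrier, 0.4 kcal/mol for a gap; for eight of ten gaps the move is 0.7 kcal/mol or less; among the 150 pairs with a called gap in electronic energy the order is the same in free energy for 139, the other way round for none and too close to call for 11; the count holds this pair too.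

As for a further pair of this class, the gap in electronic energy stands for the gap in free energy, give or take 0.7 kcal/mol in eight cases of ten; a single barrier moves further, though by less than twice as much: 0.7 kcal/mol in the median against 0.4 kcal/mol; how true the harmonic treatment is lies outside these numbers.

The gap of this pair moves by 0.4 kcal/mol, which lies within the 0.7 kcal/mol of eight in ten; the order of the two is too close to call in electronic energy and called in free energy, with the tert-butoxy member the lower.

How often such an estimate holds was counted on some computed cases of the class; for further cases it may hold less often.

On the same geometries the more reliable ωB97M-V/def2-TZVP gives electronic barriers of 39.0 kcal/mol for the phenoxy member and 37.9 kcal/mol for the tert-butoxy member.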